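Let us start with the bonds. In `[H]/N=[C:6]1\[O:1][CH2:2][C:9]1(C)C` two ring bonds have to go: C9-C6 breaks and C2-O1 breaks. What stays of the ring are the two other edges. C9-C2 rises to a double bond and becomes the alkene linkage of `C[C:9](C)=[CH2:2]`. O1-C6 rises to a double bond and ends up in `N=[C:6]=[O:1]`. As drawn, the starting molecule is a ring of four atoms, one oxygen and three carbons; C6 carries the exocyclic imine nitrogen and C9 carries the two methyl groups. One molecule falls apart into two fragments.

At the saddle point the reacting atoms O1, C2, C9 and C6 form a ring of four atoms. We have that saddle point, and the minima on both sides of it, optimised at B3LYP-D3(BJ)/def2-SVP; each of the other levels is a single point on those geometries.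

Now the questions we put on the board. How high is the barrier for taking this ring apart? What does each of the other levels make of the same saddle point? And what does the energy balance between the two ends of the path look like at each of them?

Before any energy, our convention: unless something else is named, an energy here is an electronic energy at B3LYP-D3(BJ)/def2-SVP in the gas phase, and a barrier is counted from the minimum at the reactant end of the path.

For the barriers we go through the levels by name: on the geometries optimised at B3LYP-D3(BJ)/def2-SVP, the saddle point's and those of the minima on both sides, the barrier in electronic energy above the minimum at the reactant end of the path in the gas phase comes to 52.0 kcal/mol at B3LYP-D3(BJ)/def2-SVP, 52.9 kcal/mol at B3LYP/def2-SVP and 56.1 kcal/mol at M06-2X/def2-TZVP.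

The reaction energies come next, in the same order. With the geometry's own level we obtain a reaction energy of -7.6 kcal/mol in electronic energy between the minima at the two ends of the path at B3LYP-D3(BJ)/def2-SVP in the gas phase. The second entry on the board is a reaction energy of -8.9 kcal/mol in electronic energy between the minima at the two ends of the path at B3LYP/def2-SVP//B3LYP-D3(BJ)/def2-SVP in the gas phase. The third entry is a reaction energy of -6.2 kcal/mol in electronic energy between the minima at the two ends of the path at M06-2X/def2-TZVP//B3LYP-D3(BJ)/def2-SVP in the gas phase.

That leaves the shifts of the barrier against the geometry's own level, again one level after the other. In electronic energy in the gas phase, the change from B3LYP-D3(BJ)/def2-SVP to B3LYP/def2-SVP//B3LYP-D3(BJ)/def2-SVP moves the barrier, counted from the minimum at the reactant end of the path, by 0.9 kcal/mol, which counts as about the same. In electronic energy in the gas phase, the change from B3LYP-D3(BJ)/def2-SVP to M06-2X/def2-TZVP//B3LYP-D3(BJ)/def2-SVP raises the barrier, counted from the minimum at the reactant end of the path, by 4.1 kcal/mol.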